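`Fc1cccc(N2[CH2:9][CH:7]=[CH:4][CH2:8]2)c1`

The bonds that have to break are H9-C9 and C8-H8, and the one that has to form is H9-H8, in the step `Fc1cccc(N2[CH2:9][CH:7]=[CH:4][CH2:8]2)c1>>Fc1cccc(-n2[cH:9][cH:7][cH:4][cH:8]2)c1.[H][H]`. C9 and C8 are the two ring carbons bonded to the nitrogen, which also carries the fluorophenyl group, and each of them gives up one hydrogen. Within the five-membered ring, C9-C7 and C4-C8 each rise to a double bond and C7-C4 drops to a single bond, which leaves a pyrrole ring. The step drawn here, read from left to right, is a loss of dihydrogen from a five-membered ring (a 1,4-elimination across the ring).

The saddle point of this step and the minima on both sides were optimised at B3LYP-D3(BJ)/def2-SVP in gas phase, and each further level discussed here is a single point on those geometries. Three questions stand open. How high does the saddle point lie above the reactant? What reaction energy separates the two sides? And how far do these numbers differ from one level to the next, on structures that stay the same? The discussion covers this one saddle point and its minima, and it ranks no level.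

Unless something else is named, an energy here is an electronic energy at B3LYP-D3(BJ)/def2-SVP in the gas phase and a barrier is counted from the reactant at its lowest located minimum. On the optimised structures, the calculation assigns the step a barrier of 55.0 kcal/mol above the reactant at its lowest located minimum, in electronic energy at B3LYP-D3(BJ)/def2-SVP in the gas phase. Between the two sides of the reaction stands an 11.7 kcal/mol reaction energy between the separate, relaxed molecules of the two sides, in electronic energy at B3LYP-D3(BJ)/def2-SVP in the gas phase.

The basis set is the first thing to vary. The next level changes the basis set alone. Its single point yields a barrier of 54.9 kcal/mol above the reactant at its lowest located minimum, in electronic energy at B3LYP-D3(BJ)/def2-TZVP//B3LYP-D3(BJ)/def2-SVP in the gas phase. For the two sides, the same level gives a 9.5 kcal/mol reaction energy between the separate, relaxed molecules of the two sides, in electronic energy at B3LYP-D3(BJ)/def2-TZVP//B3LYP-D3(BJ)/def2-SVP in the gas phase. From B3LYP-D3(BJ)/def2-SVP to B3LYP-D3(BJ)/def2-TZVP//B3LYP-D3(BJ)/def2-SVP the barrier, counted from the reactant at its lowest located minimum, moves by 0.1 kcal/mol: the two values count as about the same; both barriers are in electronic energy in the gas phase.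

Another single point on the same saddle point gives a barrier of 58.4 kcal/mol above the reactant at its lowest located minimum, in electronic energy at B3LYP/6-31G(d)//B3LYP-D3(BJ)/def2-SVP in the gas phase. The two sides of the step stand apart by a 10.5 kcal/mol reaction energy between the separate, relaxed molecules of the two sides, in electronic energy at B3LYP/6-31G(d)//B3LYP-D3(BJ)/def2-SVP in the gas phase. From B3LYP-D3(BJ)/def2-SVP to B3LYP/6-31G(d)//B3LYP-D3(BJ)/def2-SVP the barrier, counted from the reactant at its lowest located minimum, rises by 3.4 kcal/mol; both barriers are in electronic energy in the gas phase.

A different functional, with its own basis set, comes last. For the saddle point, this single point yields a barrier of 58.1 kcal/mol above the reactant at its lowest located minimum, in electronic energy at ωB97X-D/6-311+G(d,p)//B3LYP-D3(BJ)/def2-SVP in the gas phase. The two sides are separated by a 13.9 kcal/mol reaction energy between the separate, relaxed molecules of the two sides, in electronic energy at ωB97X-D/6-311+G(d,p)//B3LYP-D3(BJ)/def2-SVP in the gas phase. From B3LYP-D3(BJ)/def2-SVP to ωB97X-D/6-311+G(d,p)//B3LYP-D3(BJ)/def2-SVP the barrier, counted from the reactant at its lowest located minimum, rises by 3.1 kcal/mol; both barriers are in electronic energy in the gas phase.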